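`C[C@H:9]1[O:3][CH:2]=[C:1]1CC#N`

The reactant holds one four-membered ring, and one oxygen atom stands in that ring. Read round, its atoms are O3, C2, C1 and C9. C9 is a stereocentre that carries a methyl group and a hydrogen, and it is bonded to O3 and to C1. C1 carries a cyanomethyl group, whose methylene end stands next to the ring, and it is joined to C2 by the one double bond of the ring. C2 carries a hydrogen and is bonded to O3. The cyano group stands one carbon away from C1.

The reaction reads `C[C@H:9]1[O:3][CH:2]=[C:1]1CC#N>>C/[CH:9]=[C:1](\CC#N)[CH:2]=[O:3]`. The step drawn here, read from left to right, is a four-electron ring opening of a 2H-oxete.

In the product the ring is gone. One bond breaks: O3-C9, which opens the ring. Three others change order: O3-C2 rises to a double bond, C1-C9 rises to a double bond, and C2-C1 drops to a single bond. O3 stays bonded to C2 and ends as the oxygen of an aldehyde group. C9 keeps its methyl group and its hydrogen and ends as a carbon of the new carbon-carbon double bond. The cyanomethyl group keeps its place on C1.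

Throughout, unless something else is named, an energy here is an electronic energy at B3LYP-D3(BJ)/def2-SVP in the gas phase, and a barrier is counted from the minimum at the reactant end of the path. For the bonds, the charges are IAO charges and the bond orders are of Wiberg's kind, in the IAO basis. In how many stages does the path run? The path runs in one stage.

The bond to look at along the path is O3-C9, the one that opens the ring. 7% into the stretch of the path in which the bonds change, the electronic energy at B3LYP-D3(BJ)/def2-SVP in the gas phase stands at 11.1 kcal/mol above the minimum at the reactant end of the path; O3-C9 is 1.64 Å long (bond order 0.83).

How high does the path reach? The climb comes out as a barrier of 23.8 kcal/mol in electronic energy above the minimum at the reactant end of the path at B3LYP-D3(BJ)/def2-SVP in the gas phase, with a barrier of 27.0 kcal/mol in electronic energy above the minimum at the reactant end of the path at ωB97M-V/def2-TZVP//B3LYP-D3(BJ)/def2-SVP in the gas phase beside it.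

Where does the transition state lie? The transition state comes at 53% of the stretch of the path in which the bonds change, and judged by how far the bond changes have come, the transition state is central.

And where on the path is the ring bond half changed? O3-C9 is half changed at 55% of the stretch of the path in which the bonds change.

Past the saddle point, the atoms to look at are once more O3 and C9. 73% into the stretch of the path in which the bonds change, the electronic energy at B3LYP-D3(BJ)/def2-SVP in the gas phase stands at 20.1 kcal/mol above the minimum at the reactant end of the path; O3-C9 is 2.15 Å long (bond order 0.27). At 73% of that stretch the path is not yet at its end: the energy there lies 45.6 kcal/mol above the minimum at the product end of the path. The calculation gives a reaction energy of -25.5 kcal/mol in electronic energy between the minima at the two ends of the path at B3LYP-D3(BJ)/def2-SVP in the gas phase.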